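`CC(=O)[C:2]#[N+:4][O-:1].C1[CH:9]=[CH:3]1`

Which groups sit at the reacting atoms? An acetyl group sits on C2, the carbon end of the nitrile oxide, with its carbonyl carbon bonded directly to C2. In the alkene, C9 and C3 are the two carbons of the double bond of a three-membered ring. Each bears one hydrogen, and the third ring atom, a methylene group, is bonded to both. The reaction as drawn is `CC(=O)[C:2]#[N+:4][O-:1].C1[CH:9]=[CH:3]1>>CC(=O)[C:2]1=[N:4][O:1][C@@H:3]2C[C@H:9]12`. As drawn, from left to right, this step is a 1,3-dipolar cycloaddition of a nitrile oxide to an alkene.

How is the nitrile oxide built? In `CC(=O)[C:2]#[N+:4][O-:1]`, the atoms C2, N4 and O1 form an unbranched chain. C2 is triply bonded to N4, which bears a formal positive charge, and O1 stands at the end of the chain with a formal negative charge.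

Which bonds are new? There are two, one at each end of the chain. C2-C9 forms between the chain's carbon end and one alkene carbon of `[CH:3]1=[CH:9]C1`, and O1-C3 forms between the chain's oxygen end and the other alkene carbon.

What becomes of the multiple bonds? C2-N4 drops to a double bond, and C9-C3 drops to a single bond while remaining part of the three-membered ring.

What is new in the product `CC(=O)[C:2]1=[N:4][O:1][C@@H:3]2C[C@H:9]12`? A ring of five atoms, C2, N4, O1, C3 and C9, now shares C9-C3 with the three-membered ring. C2 bears the acetyl group and is doubly bonded to N4. N4 and O1 are neutral. C3 now bears O1, C9 now bears C2, and both are drawn as stereocentres.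

Counted from the separated molecules: electronic energies, gas phase, geometries from B3LYP-D3(BJ)/def2-SVP throughout. From B3LYP/def2-SVP to B3LYP-D3(BJ)/def2-SVP this step's barrier goes from 8.2 kcal/mol to 2.8 kcal/mol: by -5.4 kcal/mol. The 1,455 steps of its class computed alike show -7.7 kcal/mol in the median for that change, eight of ten between -9.1 kcal/mol and -6.3 kcal/mol: this step lies over the upper end of that span. The barrier at B3LYP/def2-SVP with the class's median added came within 1.4 kcal/mol of the barrier at B3LYP-D3(BJ)/def2-SVP in eight of ten or more of these steps: allow for as much on a next step of the class. For this step the sum did not come within the allowance: 0.5 kcal/mol, 2.3 kcal/mol from its barrier at B3LYP-D3(BJ)/def2-SVP; without the median added the miss is 5.4 kcal/mol; this step is one of the 1,455 steps counted.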